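In `O=[N+]([O-])c1cccc(-[n:9]2[c:4](=O)[o:2][c:7](-c3ccccc3)[n:6]2)c1>>O=[C:4]=[O:2].O=[N+]([O-])c1cccc([N-:9][N+:6]#[C:7]c2ccccc2)c1`, the groups on the reacting atoms are two aryl rings: N9 carries a phenyl ring with a nitro group meta to the point of attachment, and C7 carries an unsubstituted phenyl ring. The step drawn here, read from left to right, is a loss of carbon dioxide from a 1,3,4-oxadiazol-2(3H)-one to a nitrile imine.

The reactant holds one five-membered heterocycle, with its atoms in the order N9, C4, O2, C7, N6 and back to N9. C4 is the carbonyl carbon of this ring: it bears an exocyclic oxygen by a double bond and is joined to the ring nitrogen N9 on one side and to the ring oxygen O2 on the other. C7 stands between O2 and N6, with a double bond to N6 as drawn and its phenyl ring as third substituent. N6 bears no substituent outside the ring; its neighbours are C7 and N9. The nitro group is drawn with a positive nitrogen and a negative oxygen, and none of its atoms takes part in the change.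

Two bonds of the ring break, C7-O2 and N9-C4, and the drawing shows no new bond between atoms that were apart. The ring opens and its atoms part into two molecules. C4-O2 rises to a double bond, so C4 is now the central carbon of carbon dioxide. C7-N6, a double bond in the reactant, is drawn as a triple bond in the open chain, where C7 keeps its phenyl ring. N6 now bears a formal positive charge, and N9, bonded to N6 and to the nitrophenyl ring, a formal negative charge.

Electronic energies in the gas phase, barriers from the reactant at its lowest located minimum; both levels on geometries from B3LYP-D3(BJ)/def2-SVP. From B3LYP/def2-SVP to B3LYP-D3(BJ)/def2-SVP this step's barrier goes from 52.2 kcal/mol to 52.4 kcal/mol: by +0.2 kcal/mol. The 54 steps of its class computed alike show +0.1 kcal/mol in the median for that change, eight of ten between -0.1 kcal/mol and +0.2 kcal/mol: this step lies at the upper edge of that span. Between B3LYP/def2-SVP and B3LYP-D3(BJ)/def2-SVP the class's median move is small, +0.1 kcal/mol: on a next step of this class computed alike it is the allowance that counts: 0.2 kcal/mol around the barrier at B3LYP/def2-SVP with the median added, as in eight of ten or more of these steps. This step's own sum, 52.3 kcal/mol, misses its barrier at B3LYP-D3(BJ)/def2-SVP by 0.1 kcal/mol: within the allowance; without the median added the miss is 0.2 kcal/mol; this step is one of the 54 steps counted.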